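Take the bonds that have to be made and broken in `C[CH:7](C)[CH2:2][C:6](N)=[N+:3]=[CH-:8]>>C[CH:7](C)/[CH:8]=[N:3]\[C:6](N)=[CH2:2]`: C7-C8 forms and C7-C2 breaks. Read the left side with me. C7 is the carbon with two methyl groups, and you find it bound to C2, a methylene carbon. C2 is bound to C6, which carries the amino group and a double bond to N3. N3 has a second double bond, to C8, the terminal carbon with one hydrogen. N3 bears a formal plus charge and C8 a formal minus charge.

Now the right side. C7 is bound to C8, and C8 has a double bond to N3. N3 has a single bond to C6, and C6 still carries the amino group. C2 has become a methylene end, with two hydrogens and C6 as its one heavy neighbour. You will find no formal charge on this side. Nothing enters and nothing leaves, so the two sides are isomers: the isopropyl group has moved from C2 to C8, and the chain between those two atoms runs through C6 and N3. In the drawing, C6-C2 rises to a double bond and C6-N3 drops to a single bond.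

That is all the structures tell you, so let us go along the path. You need two conventions for this. Unless something else is named, an energy here is an electronic energy at B3LYP-D3(BJ)/def2-SVP in the gas phase, and a barrier is counted from the minimum at the reactant end of the path. The bond orders are of Wiberg's kind, in the IAO basis and the charges are IAO charges.

Keep your eye on C7 and its two bonds, C7-C2 and C7-C8. At 1% of the stretch of the path in which the bonds change the electronic energy at B3LYP-D3(BJ)/def2-SVP in the gas phase is 35.7 kcal/mol above the minimum at the reactant end of the path, with C7-C8 at 2.73 Å (bond order 0.05), C7-C2 at 1.75 Å (0.91).

Where does the transition state lie? The transition state lies at 41% of the stretch of the path in which the bonds change, and judged by how far the bond changes have come, the transition state is central.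

What do C7-C8 and C7-C2 look like there? At 41% of the stretch of the path in which the bonds change the electronic energy at B3LYP-D3(BJ)/def2-SVP in the gas phase is 59.0 kcal/mol above the minimum at the reactant end of the path, with C7-C8 at 2.41 Å (bond order 0.36), C7-C2 at 2.19 Å (0.46).

How high is this saddle point? The calculation gives a barrier in electronic energy above the minimum at the reactant end of the path at B3LYP-D3(BJ)/def2-SVP in the gas phase that comes to 59.0 kcal/mol. Beside it stands a barrier in electronic energy above the minimum at the reactant end of the path at ωB97M-V/def2-TZVP//B3LYP-D3(BJ)/def2-SVP in the gas phase that comes to 61.1 kcal/mol.

Along the path the bonds change in one stage. Now watch C7-C8 and C7-C2 again. At 99% of the stretch of the path in which the bonds change the electronic energy at B3LYP-D3(BJ)/def2-SVP in the gas phase is 6.2 kcal/mol above the minimum at the reactant end of the path, with C7-C8 at 1.78 Å (bond order 0.90), C7-C2 at 2.61 Å (0.01). At 99% of that stretch the path is not yet at its end: the energy there lies 34.1 kcal/mol above the minimum at the product end of the path. The calculation finds a reaction energy in electronic energy between the minima at the two ends of the path at B3LYP-D3(BJ)/def2-SVP in the gas phase that comes to -27.9 kcal/mol.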